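The question is how the bonds change in `C[C:2](C)(C)/[CH:5]=N\O.[NH3:6]>>C[CH:2](C)C.O/N=[CH:5]\[NH2:6]`, what that change costs, and what its transition state looks like. The forecaster could see the structures, the bonds that change, the level and the medium. It could see no number of the calculation: no energy, no length and no bond order. The drawing offers the following. On the left, C5 carries the tert-butyl group through C2, one hydrogen and a double bond to a nitrogen that bears the hydroxyl group. On the right, the same carbon carries an amino group in place of the tert-butyl group, and the tert-butyl fragment has picked up H6 to give isobutane. Two bonds form, C2-H6 and N6-C5, and two break, H6-N6 and C2-C5. The reacting atoms form a ring of four atoms at the transition state. Partner A is `[NH3:6]`, which bears N6 and H6, and partner B is `C[C:2](C)(C)/[CH:5]=N\O`, which bears C2 and C5.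

The forecaster reasoned that this step is a substitution on a trigonal carbon with an alkyl group as the leaving group. It thought such a substitution would have no low-energy pathway. It reasoned that the quaternary C2 would have no way to stabilize developing negative or radical character, though it was mistaken about radical character, which the three methyl groups on C2 do stabilize. It thought a hydride-like shift would have to run alongside nucleophilic attack in one tight geometry, mistaking for a hydride what is formally a proton passing from nitrogen to carbon. It expected these features to push the barrier up. The forecaster also expected a strong nitrogen-hydrogen bond breaking in a four-center saddle point to add to that cost. For the geometry, the forecaster pictured C2-C5 stretched but unbroken at the saddle point. It expected N6-C5 to be partly formed, since the attacking nitrogen should be a good nucleophile. The forecaster concluded that the transition state would be central, since the reaction should be close to thermoneutral and the ring should be tight.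

Now the calculation. What follows is electronic energy at ωB97M-V/def2-TZVP on geometries from B3LYP-D3(BJ)/def2-SVP in the gas phase wherever nothing else is named, with each barrier counted from the separated molecules. The climb divides into the cost of distorting each partner into its transition-state shape and the interaction of the two distorted partners. The 8.2 kcal/mol of electronic energy to distort partner A, the 88.7 kcal/mol of electronic energy to distort partner B and the electronic interaction energy of -20.4 kcal/mol between them add up to the barrier of 76.5 kcal/mol in electronic energy above the separated molecules at B3LYP-D3(BJ)/def2-SVP in the gas phase. Between the two partners, the electronic distortion energy of partner B at B3LYP-D3(BJ)/def2-SVP in the gas phase, 88.7 kcal/mol, is larger than that of partner A, 8.2 kcal/mol. The height of the step itself comes out as a barrier in electronic energy above the separated molecules at ωB97M-V/def2-TZVP//B3LYP-D3(BJ)/def2-SVP in the gas phase that comes to 86.2 kcal/mol. The blind forecast of 68.0 kcal/mol for the barrier in electronic energy above the separated molecules at ωB97M-V/def2-TZVP//B3LYP-D3(BJ)/def2-SVP in the gas phase lies 18.2 kcal/mol under the calculated value. The step as a whole carries a -3.7 kcal/mol reaction energy in electronic energy between the separate, relaxed molecules of the two sides at ωB97M-V/def2-TZVP//B3LYP-D3(BJ)/def2-SVP in the gas phase.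

The geometry comes next, atom pair by atom pair. Start with C2 and C5: the path runs from a C2-C5 distance of 1.52 Å at the reactant end of the path to a C2-C5 distance of 2.36 Å at the transition state. The forecast of 2.15 Å for C2-C5 is 0.21 Å shorter than the calculated value. For the pair at the new bond, the path ends at an N6-C5 distance of 1.37 Å at the product end of the path and passes through an N6-C5 distance of 1.49 Å at the transition state. The forecast of 1.65 Å for N6-C5 is 0.16 Å longer than the calculated value. The hydrogen in transit stands at an H6-N6 distance of 1.09 Å and a C2-H6 distance of 1.79 Å.

The remaining matter is how far each bond has come. Here by bond order is meant the Wiberg bond order in the IAO basis, by charge the IAO charge, at B3LYP-D3(BJ)/def2-SVP. The two bonds at C5 carry N6-C5 with a bond order of 0.90 at the transition state and C2-C5 with a bond order of 0.28, and the two bonds at H6 carry H6-N6 with a bond order of 0.68 and C2-H6 with a bond order of 0.14. N6-C5 has covered 75% of the way to its product bond order, and C2-C5 has covered 71% of the way to its product bond order. H6-N6 has covered 28% of the way to its product bond order, and C2-H6 has covered 15% of the way to its product bond order. Turning to the course of the step, along the path the bonds change in one stage. Along the path H6-N6 and C2-H6 change together, and along the path H6-N6 lags behind N6-C5. Of the two orbital pairings between the partners, the gap from the HOMO of partner B to the LUMO of partner A at B3LYP-D3(BJ)/def2-SVP, 8.5 eV, is larger than the gap from the HOMO of partner A to the LUMO of partner B at B3LYP-D3(BJ)/def2-SVP, 6.9 eV. Charge crosses between them: partner A has given up 0.50 e of charge at the transition state, and partner B has taken up 0.50 e of charge at the transition state. The four forming and breaking bonds have made 47% of their change in bond order on average at the transition state. On the look of the saddle point, the blind forecast that the transition state would be central holds: this is a central transition state.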